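The forecaster had the structures in front of it, the bonds that change, the level and the medium. It could see which atoms are joined to which. It could see no energy, no distance at the saddle point and no bond order from the calculation.

What does the drawing hold? The step runs `O=[C:10]1[C@@H:3]2[CH:6]=[C:2](C(F)(F)F)[C@H:7]([O:8]1)[C:5](Br)=[CH:11]2>>O=[C:10]=[O:8].FC(F)(F)[c:2]1[cH:6][cH:3][cH:11][c:5](Br)[cH:7]1`. The step drawn here, read from left to right, is a retro-Diels-Alder loss of carbon dioxide from the bicyclic adduct of a 2-pyrone and an alkyne.

The adduct has a six-membered carbon ring of C3, C6, C2, C7, C5 and C11. A bridge of two atoms spans this ring between C3 and C7: the carbonyl carbon C10 and the ring oxygen O8. C6-C2 and C11-C5 are the double bonds of the ring. The trifluoromethyl group stands on C2 and the bromine on C5. C3-C10 and C7-O8 break, the bridge leaves as carbon dioxide, and O8-C10 rises to a double bond. The six ring carbons stay behind as a benzene ring that carries both substituents.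

Where along the path should the saddle point lie? The forecaster reasoned that the new benzene ring and the stable small molecule would supply a large driving force. It also reasoned that two strong bonds would have to stretch substantially before that gain could be felt. The forecaster concluded that the transition state would be central.

Which of the two breaking bonds should be the longer at that point? The forecaster expected the C7-O8 distance to exceed the C3-C10 distance. It argued that the lone pairs of O8 could begin to form the new double bond to C10 as C7-O8 lengthened. It thought that positive character at C7 would spread into the C11-C5 double bond, with some help from the lone pairs of the bromine, but it was probably mistaken about that help, since the bromine stands on the middle carbon of the allyl unit and the charge would lie on the ends. The forecaster argued that the trifluoromethyl group on C2 would disfavour cationic character at C3. That should keep C3-C10 the shorter of the two. The forecaster guessed a distance for each bond on this reasoning.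

How high should the barrier be? The forecaster reasoned that the forming benzene ring would lower the cost of expelling the bridge. It guessed a single free energy of activation from that.

How long are the two bonds at the saddle point? At the carbonyl end of the bridge the optimised structures show a C3-C10 distance of 1.55 Å at the reactant end of the path and a C3-C10 distance of 1.79 Å at the transition state. The forecast of 2.10 Å for C3-C10 was 0.31 Å too long.

At the oxygen end of the bridge the calculation has a C7-O8 distance of 1.46 Å at the reactant end of the path and a C7-O8 distance of 1.89 Å at the transition state. The forecast of 2.22 Å for C7-O8 was 0.33 Å too long.

What has happened to the ring and the bridge at that point? By bond order is meant the Wiberg bond order in the IAO basis, by charge the IAO charge, at B3LYP-D3(BJ)/def2-SVP. C3-C6, C3-C11, C2-C7 and C7-C5 are drawn single in the adduct. The transition state has a C3-C6 bond order of 1.13 at the transition state and a C3-C11 bond order of 1.11. Beside them stand a C2-C7 bond order of 1.14 and a C7-C5 bond order of 1.15. The bonds drawn double come to a C6-C2 bond order of 1.65 and a C11-C5 bond order of 1.67. In the bridge, the optimised saddle point has an O8-C10 bond order of 1.41.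

How far have the two breaking bonds come? The bond order of C7-O8 at the transition state, 0.47, is smaller than that of C3-C10, 0.60. C3-C10 stands at 33% of its change in bond order at the transition state, while C7-O8 stands at 48% of its change in bond order. At the transition state, C3-C10 is less advanced than C7-O8. The two breaking bonds have made 41% of their change in bond order on average at the transition state, with a synchronicity of 0.81 at the transition state. The path has a single stage. The blind forecast that the transition state would be central holds: the saddle point is central.

What energy lies between the two sides of the step? What follows is free energy (harmonic, 1 atm) at PBE0-D3(BJ)/def2-SVP on geometries from B3LYP-D3(BJ)/def2-SVP in the gas phase wherever nothing else is named, with each barrier counted from the reactant at its lowest located minimum. Across the whole step the calculation finds a reaction energy of -55.9 kcal/mol in free energy (harmonic, 1 atm) between the separate, relaxed molecules of the two sides at PBE0-D3(BJ)/def2-SVP//B3LYP-D3(BJ)/def2-SVP in the gas phase.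

Does the surrounding medium move the barrier? Going from the gas phase to the SMD (solvation model based on density) continuum model of acetonitrile at B3LYP-D3(BJ)/def2-SVP, in electronic energy, moves the barrier, counted from the reactant at its lowest located minimum, by 0.3 kcal/mol, which counts as about the same. Going from the gas phase to the SMD (solvation model based on density) continuum model of toluene at B3LYP-D3(BJ)/def2-SVP, in electronic energy, moves the barrier, counted from the reactant at its lowest located minimum, by 0.2 kcal/mol, which counts as about the same.

How high is the barrier itself? With the saddle point and the minima on both sides kept as optimised at B3LYP-D3(BJ)/def2-SVP, the barrier in free energy (harmonic, 1 atm) above the reactant at its lowest located minimum in the gas phase comes to 14.1 kcal/mol at B3LYP-D3(BJ)/def2-SVP, 13.4 kcal/mol at B3LYP/6-31G(d), 12.3 kcal/mol at B3LYP-D3(BJ)/def2-TZVP, 18.6 kcal/mol at ωB97M-V/def2-TZVP and 17.8 kcal/mol at PBE0-D3(BJ)/def2-SVP. The blind forecast of 28.0 kcal/mol for the barrier in free energy (harmonic, 1 atm) above the reactant at its lowest located minimum at PBE0-D3(BJ)/def2-SVP//B3LYP-D3(BJ)/def2-SVP in the gas phase was 10.2 kcal/mol too high.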